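`[BH3-:6][NH3+:9].C[C:1](C)=[N:4]c1ccncc1>>[BH2:6][NH2:9].C[CH:1](C)[NH:4]c1ccncc1`

`[BH3-:6][NH3+:9].C[C:1](C)=[N:4]c1cccc(F)c1>>[BH2:6][NH2:9].C[CH:1](C)[NH:4]c1cccc(F)c1`

Each of the two reactions drawn here, read from left to right, is a transfer of two hydrogens from an amine borane to an imine.

The single change between the two structures is the group on N4: the 4-pyridyl member carries a 4-pyridyl ring there, and the 3-fluorophenyl member a 3-fluorophenyl ring. In each member this six-membered ring is attached through a ring carbon directly to N4, a reacting atom that gains a bond to hydrogen. The ring nitrogen of the 4-pyridyl group stands opposite that carbon, while the fluorine of the 3-fluorophenyl group stands on the ring carbon next but one to it. The amine borane is the same molecule in both reactions: B6 is bonded to N9, each carries three hydrogens, boron bears a formal negative charge and nitrogen a formal positive charge. In each imine, N4 is double-bonded to C1, and C1 bears two methyl groups. Two bonds form, H9-N4 and H6-C1, and two break, H9-N9 and B6-H6: H9 passes from N9 to N4, and H6 from B6 to C1. C1-N4 drops to a single bond. One product is the same neutral molecule in both reactions, with B6 bonded to N9 and two hydrogens on each. The other is a secondary amine, in which N4 bears the former H9, the ring and C1, and C1 bears the former H6 and two methyl groups.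

For either member a barrier is the height above the separated molecules; the numbers compared are barriers at B3LYP-D3(BJ)/def2-SVP in the gas phase; which barrier is the lower is said only for gaps over 1.0 kcal/mol; one set of geometries, from B3LYP-D3(BJ)/def2-SVP, serves both kinds of energy, and the harmonic frequencies come from there too; for the free energies every molecule counts as an ideal gas at 1 atm and 298.15 K; the free energy, unlike the electronic energy, counts that two separate molecules give up free motion to reach one saddle point.

In electronic energy the barrier is 6.1 kcal/mol for the 4-pyridyl member and 5.3 kcal/mol for the 3-fluorophenyl member; with 0.8 kcal/mol between the two, the barriers are too close to call.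

For the 4-pyridyl member the barrier in free energy is 18.7 kcal/mol, for the 3-fluorophenyl member it is 16.6 kcal/mol, a gap of 2.1 kcal/mol with the 3-fluorophenyl member as the lower.

The barriers move by +12.6 kcal/mol for the 4-pyridyl member and by +11.3 kcal/mol for the 3-fluorophenyl member between electronic energy and free energy; the gap between the two, counted as the 3-fluorophenyl member's barrier less the 4-pyridyl member's, changes from -0.8 kcal/mol to -2.1 kcal/mol, by 1.3 kcal/mol.

Among 77 counted pairs that 79 reactions of the class form, a single barrier moves by a median of 10.5 kcal/mol, the gap of a pair by a median of 0.6 kcal/mol, signs left aside; eight of ten gaps keep within 1.1 kcal/mol; of the 45 pairs whose gap is called in electronic energy, the order is kept in free energy by 33, turned round by none and too close to call for 12; the count holds this pair too.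

With a further pair of the class in view, carry the gap over from electronic energy to free energy unchanged and allow 1.1 kcal/mol, which covers eight cases of ten; a single barrier is another matter: its median move, 10.5 kcal/mol, is at least twice the gap's, 0.6 kcal/mol; what is counted is how the change of the kind of energy carries through a pair, not the error of the harmonic treatment.

This pair's gap moves by 1.3 kcal/mol, beyond the 1.1 kcal/mol that eight of ten keep; in electronic energy the two are too close to call; in free energy the 3-fluorophenyl member has the lower barrier.

How often such an estimate holds was counted on some computed cases of the class; for further cases it may hold less often.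

B3LYP-D3(BJ)/def2-SVP puts the electronic barriers too low: on the same geometries ωB97M-V/def2-TZVP gives 14.5 kcal/mol for the 4-pyridyl member and 12.6 kcal/mol for the 3-fluorophenyl member. By those values the 3-fluorophenyl member has the lower barrier.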